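Look at the labels in this step with me: `C[C:2]1=[CH:10][CH:5]=[C:1](C(=O)C(F)(F)F)[CH2:3][S:8](=O)(=O)[CH2:9]1>>C[C:2](/[CH:10]=[CH:5]\[C:1](C(=O)C(F)(F)F)=[CH2:3])=[CH2:9].O=[S:8]=O`. As drawn, from left to right, this step is a cheletropic loss of sulfur dioxide from a 2,7-dihydrothiepine 1,1-dioxide to a hexa-1,3,5-triene whose middle double bond is cis along the chain.

Which bonds have to be made and broken? C3-S8 breaks and C9-S8 breaks, and you will find no bond between two atoms that were apart in the reactant. The other changes lie among bonds already in place. C3-C1 rises to a double bond, C5-C10 rises to a double bond and C2-C9 rises to a double bond, while C1-C5 drops to a single bond and C10-C2 drops to a single bond.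

What do you have on the left? One molecule, a seven-membered ring of six carbons and one sulfur. S8 carries two doubly bonded oxygens and stands between two methylene carbons, C3 and C9. The ring holds two carbon-carbon double bonds, one between C2 and C10 and one between C5 and C1, and C10 and C5 carry one hydrogen each. Now look beyond the reacting atoms. C3 has C1 as its carbon neighbour, and C1 bears a trifluoroacetyl group, a ketone carbonyl with a trifluoromethyl group on it. C9 has C2 as its carbon neighbour, and C2 bears a methyl group.

And on the right? Two molecules. One is sulfur dioxide, made of S8 and its two oxygens. The other is an open chain of six carbons, running C9, C2, C10, C5, C1, C3, with C9 and C3 as its two methylene ends.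

All energies are electronic energies in the gas phase; the geometries come from B3LYP-D3(BJ)/def2-SVP and stay the same at both levels; by reaction energy is meant the difference between the separate, relaxed molecules of the two sides. This step's reaction energy is 13.5 kcal/mol at B3LYP/def2-SVP and 22.1 kcal/mol at B3LYP-D3(BJ)/def2-SVP; the shift is +8.6 kcal/mol. Over 137 counted steps of this class, the shift has its median at +8.9 kcal/mol; +8.4 kcal/mol to +9.9 kcal/mol holds eight of ten; this step, one of those counted, lies inside that span. As to a further step of the class, the class's rule gives its reaction energy at B3LYP-D3(BJ)/def2-SVP as the one at B3LYP/def2-SVP plus 8.9 kcal/mol, give or take 1.0 kcal/mol, as far as that span reaches from the median; that margin is on the change of level alone. Worked on this step, 13.5 kcal/mol plus 8.9 kcal/mol makes 22.4 kcal/mol, against 22.1 kcal/mol at B3LYP-D3(BJ)/def2-SVP, a gap of 0.3 kcal/mol, inside the margin.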